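The groups on the reacting atoms can be read straight off the drawn reaction, `C/[N+:2]([CH2-:4])=[CH:3]\c1ccc([N+](=O)[O-])cc1.FC(F)[C:6]#[CH:5]>>C[N:2]1[CH2:4][CH:5]=[C:6](C(F)F)[C@@H:3]1c1ccc([N+](=O)[O-])cc1`. C3 carries the para-nitrophenyl ring and one hydrogen, C4 is an unsubstituted methylene end, and N2 between them bears a methyl group. As drawn, N2 has the formal positive charge and C4 the formal negative charge. On the other molecule, C6 carries the difluoromethyl group and C5 is the terminal alkyne carbon with its one hydrogen. Partner A is `[CH2-:4]/[N+:2](C)=[CH:3]/c1ccc([N+](=O)[O-])cc1`, which bears N2, C3 and C4, and partner B is `[CH:5]#[C:6]C(F)F`, which bears C5 and C6. The step drawn here, read from left to right, is a 1,3-dipolar cycloaddition of an azomethine ylide to an alkyne. Two bonds form, C3-C6 and C4-C5. The product as drawn holds a five-membered ring. It keeps the para-nitrophenyl ring on C3 and the difluoromethyl group on C6, a double bond joins C5 and C6, and N2-C3 has dropped from a double to a single bond.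

One would expect the para-nitrophenyl ring to draw charge away from C3 and to leave C4 as the more nucleophilic end. The forecaster reasoned that the difluoromethyl group would polarize the triple bond and that C5 would be the more electrophilic site. C4-C5 should therefore be clearly shorter and further along at the transition state, while C3-C6 should lag. The forecaster guessed a length for each of these two bonds. The forecaster reasoned that the nitrophenyl ring would temper the reactivity of partner A and that the difluoromethyl group would activate partner B only weakly. It guessed a figure for the barrier above the separated molecules from these two points.

How long are the two forming bonds at the transition state? The optimised structure has a single imaginary frequency of 263i cm-1 and lengths of 2.57 Å for C3-C6 and 2.41 Å for C4-C5 at the transition state. The forecast of 2.45 Å for C3-C6 turned out 0.12 Å too short, which counts as a hit. For C4-C5, the forecast of 2.20 Å for C4-C5 turned out 0.21 Å too short.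

Charges are IAO charges and bond orders are Wiberg bond orders in the IAO basis, at B3LYP-D3(BJ)/def2-SVP. How far has each bond come on that scale? The structure carries a C3-C6 bond order of 0.15 at the transition state and a C4-C5 bond order of 0.23. Two other bonds stand at a C6-C5 bond order of 2.64 and a C4-N2 bond order of 1.36. C3-C6 has covered 14% of the way to its product bond order, and C4-C5 has covered 20% of the way to its product bond order. The two forming bonds have made 17% of their change in bond order on average, and the transition state is early. On the comparison of the two forming bonds, the blind forecast that C4-C5 would be further along than C3-C6 at the transition state has the numbers leaning its way: they put C4-C5 ahead, though not by enough on every measure for a firm call. Along the path the bonds change in one stage.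

Which partner gives electrons? Partner A has given up 0.13 e of charge at the transition state, and partner B has taken up 0.13 e of charge at the transition state. On the frontier orbitals, the gap from the HOMO of partner A to the LUMO of partner B at B3LYP-D3(BJ)/def2-SVP, 4.9 eV, is smaller than the gap from the HOMO of partner B to the LUMO of partner A at B3LYP-D3(BJ)/def2-SVP, 6.2 eV.

For the energies, the setting, unless another is named: electronic energy, ωB97M-V/def2-TZVP//B3LYP-D3(BJ)/def2-SVP, the gas phase, with a barrier measured from the separated molecules. How high is the barrier? The calculation gives a barrier of -3.8 kcal/mol at ωB97M-V/def2-TZVP//B3LYP-D3(BJ)/def2-SVP in the gas phase, in electronic energy, above the separated molecules, alongside a barrier of 3.0 kcal/mol at ωB97M-V/def2-TZVP//B3LYP-D3(BJ)/def2-SVP in the gas phase, in electronic energy, above the complex of the two partners. The separated molecules first bind to a complex that lies 6.8 kcal/mol below them; the saddle point lies above that complex and below the separated molecules: hence the minus sign. The blind forecast of 10.5 kcal/mol for the barrier in electronic energy above the separated molecules at ωB97M-V/def2-TZVP//B3LYP-D3(BJ)/def2-SVP in the gas phase turned out 14.3 kcal/mol too high.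

What does it cost to bend each partner into shape? The bill comes to an electronic distortion energy of partner A of 4.1 kcal/mol at B3LYP-D3(BJ)/def2-SVP in the gas phase and an electronic distortion energy of partner B of 5.6 kcal/mol at B3LYP-D3(BJ)/def2-SVP in the gas phase. The partners then meet with an electronic interaction energy of -15.6 kcal/mol between the two distorted partners at the transition state at B3LYP-D3(BJ)/def2-SVP in the gas phase. The step closes with a reaction energy of -92.8 kcal/mol at ωB97M-V/def2-TZVP//B3LYP-D3(BJ)/def2-SVP in the gas phase, in electronic energy, between the separate, relaxed molecules of the two sides.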